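`C[CH:7](OC[C:9](O)=[O:5])[OH:3]`

Reacting atoms as drawn: C7 bears a methyl group, the hydrogen H7, an ether oxygen and the hydroxyl oxygen O3 with its H3. That makes C7 a hemiacetal carbon. C9 is the carbon of a carboxylic acid, with the carbonyl oxygen O5 and a hydroxyl group, and a methylene group sits next to it. The reaction: `C[CH:7](OC[C:9](O)=[O:5])[OH:3]>>C[C:7](OC[CH:9](O)[OH:5])=[O:3]`. The bonds that change in this step: a carbon-hydrogen bond forms, a hydrogen-oxygen bond forms, a carbon-hydrogen bond breaks, a hydrogen-oxygen bond breaks, a carbon-oxygen single bond becomes a double bond and a carbon-oxygen double bond becomes a single bond; the members of its class, steps that start from one molecule, drawn from two public data sets and recomputed here, share this pattern. The sorting looks at the changing bonds and at which of them share an atom, at nothing beyond in the molecule; the members hold up to 10 non-hydrogen atoms.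

Note to self on the reactant: it is one open-chain molecule, and the ether oxygen and the methylene group link C7 to C9. Two hydrogens change partners in the same step. H7 passes from C7 to C9: C7-H7 breaks and C9-H7 forms. H3 passes from O3 to O5: O3-H3 breaks and O5-H3 forms. C7-O3 rises to a double bond, and C9-O5 drops to a single bond. At the saddle point the reacting atoms form a ring of six atoms: C7, H7, C9, O5, H3 and O3. New in the product: C7 is now an ester carbon with O3 as its carbonyl oxygen, and C9 bears the former H7 and two hydroxyl groups, one of them O5 with the former H3.

Both barriers count from the minimum at the reactant end of the path, at B3LYP-D3(BJ)/def2-SVP in the gas phase, with geometries and harmonic frequencies of that level; in this class one molecule passes through the saddle point. The energy that vibrations keep at absolute zero, the zero-point energy, differs between starting point and saddle point: that difference is added to the electronic barrier. This step's barrier: 46.6 kcal/mol in electronic energy, 41.4 kcal/mol with zero-point energy; the correction is -5.2 kcal/mol. 76 steps of the class are counted: their median correction is -4.2 kcal/mol, and four of five run from -5.1 kcal/mol to -3.3 kcal/mol; this step's correction lies under that range. The rule to carry over: electronic barrier less 4.2 kcal/mol gives the barrier with zero-point energy, within 0.9 kcal/mol for at least four in five counted steps. What the median correction gives here, 42.4 kcal/mol, misses the computed 41.4 kcal/mol by 1.0 kcal/mol: outside the margin.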